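The reactant end of the path, before any bond has started to change, holds two separate molecules, and the step runs as `[CH2:6]=[O+:1][O-:4].C[C:9](C)=[CH:8]C=O>>C[C:9]1(C)[CH2:6][O:1][O:4][C@@H:8]1C=O`. As drawn, from left to right, this step is a 1,3-dipolar cycloaddition of a carbonyl oxide to an alkene. The three-atom component is `[CH2:6]=[O+:1][O-:4]`. Its methylene carbon, C6, carries two hydrogens and a double bond to O1; O1 bears the formal positive charge and is singly bonded to the terminal O4, which bears the formal negative charge. The alkene is `C[C:9](C)=[CH:8]C=O`. Its double bond joins C9 and C8. C9 carries two methyl groups and no hydrogen, while C8 carries one hydrogen and an aldehyde group. The carbonyl carbon of that aldehyde group is bonded directly to C8, and the group appears unchanged on the product side of the arrow.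

Each end of the three-atom component meets one end of the alkene, and two bonds form. C6-C9 joins the methylene carbon to the alkene carbon with the two methyl groups. O4-C8 joins the terminal oxygen to the alkene carbon with the aldehyde group. As drawn, no bond breaks outright. C6-O1 drops to a single bond, and C9-C8 drops to a single bond. The oxygen-oxygen bond is drawn as a single bond on both sides of the arrow. The product is `C[C:9]1(C)[CH2:6][O:1][O:4][C@@H:8]1C=O`, a neutral molecule in which the formal charges on O1 and O4 are gone. Its ring runs from C9 through C6, O1, O4 and C8 back to C9: five members, three of them carbon and two of them adjacent oxygens. In this ring C9 has four carbon neighbours, namely its two methyl groups, C6 and C8. C6 is a ring methylene group between C9 and O1. C8 stands between O4 and C9, keeps its hydrogen and its aldehyde group, and is drawn as a stereocentre with a defined configuration. The transition state that links the two ends of the path has the endo shape, with the aldehyde's carbonyl group s-cis to the reacting C9-C8 double bond.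

Counted from the complex of the two partners, the energies are electronic, at B3LYP-D3(BJ)/def2-SVP in the gas phase; how far a bond has come is measured by the share made of its change in Wiberg bond order from end to end of the path. The step has a barrier of 1.7 kcal/mol and a reaction energy of -52.4 kcal/mol. At the saddle point C6-C9 measures 2.33 Å (bond order 0.24) and O4-C8 measures 2.44 Å (bond order 0.15). The 66 steps of its class, computed alike, have a median of 21% for how far the two forming bonds have come at the saddle point, and eight of ten lie between 17% and 27%; here it is 18% on the mean: this step lies at the lower edge of that span, within a point of its end. Cut in two at their median reaction energy, -52.5 kcal/mol, these steps part so: the more downhill half has its saddle points at a median of 20%, the other half at 25%: in this class the bonds have come less far at the saddle points of the more downhill steps; this step is of the less downhill half. Three classes, computed alike and ordered by their median reaction energies, each with that median and, behind it, the median of how far the bonds have come at its saddle points: this step's class, 66 steps: -52.5 kcal/mol, 21%; a concerted [3,3] rearrangement of an O-allylic thiono compound to the S-allylic thiolo compound, 38 steps: -10.3 kcal/mol, 43%; an electrocyclic ring opening of a cyclobutenone to a vinylketene, 701 steps: -1.1 kcal/mol, 59%. Within 6 points of the median of this step's class: there lie eight of ten or more of its steps, and so much a next step of the class has to allow for; less far the more downhill that next step is. For steps of this kind the more reliable ωB97M-V/def2-TZVP puts the reaction energy about 6 kcal/mol lower than B3LYP-D3(BJ)/def2-SVP does, which would make it about -58 kcal/mol for this step. At ωB97M-V/def2-TZVP the median reaction energy for this step's class would be about -58 kcal/mol in place of -52.5 kcal/mol.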